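Consider the step `C[C:2](/[CH:3]=[C:4](/c1cccc(C#N)c1)[CH:5]=[CH2:8])=[C:7]=O>>C[C:2]1=[CH:3][C:4](c2cccc(C#N)c2)=[CH:5][CH2:8][C:7]1=O`. Read as drawn, the reactant `[CH2:8]=[CH:5]/[C:4](=[CH:3]\[C:2](C)=[C:7]=O)c1cccc(C#N)c1` is an open chain with a ketene at one end and a methylene group at the other. C7 is the ketene carbon, bonded to the oxygen and to C2. C2 carries a methyl group and is also bonded to C3, a carbon with one hydrogen. C4, bonded to C3, carries the aryl substituent, a phenyl ring with a cyano group in the meta position; the cyano group stands on that ring, away from the atoms of the chain. C5, with one hydrogen, links C4 to C8, the methylene end.

The step drawn here, read from left to right, is a six-electron ring closure of a dienylketene to a cyclohexa-2,4-dienone.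

The drawn product `C[C:2]1=[CH:3][C:4](c2cccc(C#N)c2)=[CH:5][CH2:8][C:7]1=O` contains a six-membered ring. The one bond that forms is C7-C8, which joins the ketene carbon to the methylene end. The bonds of the chain change as well: C2-C3 and C4-C5 rise to double bonds, while C7-C2, C3-C4 and C5-C8 drop to single bonds. C7 keeps its oxygen, now as a ketone carbonyl, and the methyl group on C2 and the aryl group on C4 stay where they are drawn. The drawing alone leaves open how high the barrier is and where along these changes the transition state stands.

For the discussion that comes, unless something else is named, an energy here is an electronic energy at B3LYP-D3(BJ)/def2-SVP in the gas phase, and a barrier is counted from the minimum at the reactant end of the path. In the same way, bond orders are Wiberg bond orders in the IAO basis.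

The atoms to look at along the path are C7 and C8. At 24% of the stretch of the path in which the bonds change the electronic energy at B3LYP-D3(BJ)/def2-SVP in the gas phase is 5.5 kcal/mol above the minimum at the reactant end of the path, with C7-C8 at 2.38 Å (bond order 0.15).

Where does the transition state lie? The transition state lies at 38% of the stretch of the path in which the bonds change. Judged by how far the bond changes have come, the transition state is early.

How high is the climb to it? In the calculation, the climb comes out as a 6.5 kcal/mol barrier in electronic energy above the minimum at the reactant end of the path at B3LYP-D3(BJ)/def2-SVP in the gas phase. Beside it stands a 10.1 kcal/mol barrier in electronic energy above the minimum at the reactant end of the path at ωB97M-V/def2-TZVP//B3LYP-D3(BJ)/def2-SVP in the gas phase. The path has a single stage.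

At what point of the stretch has the change in C7-C8 reached its midpoint? C7-C8 is half changed at 55% of the stretch of the path in which the bonds change.

The atoms C7 and C8 are then the ones to read once more. At 99% of the stretch of the path in which the bonds change the electronic energy at B3LYP-D3(BJ)/def2-SVP in the gas phase is 23.5 kcal/mol below the minimum at the reactant end of the path, with C7-C8 at 1.61 Å (bond order 0.92). At 99% of that stretch the path is not yet at its end: the energy there lies 9.2 kcal/mol above the minimum at the product end of the path. The step as drawn has a reaction energy of -32.7 kcal/mol in electronic energy between the minima at the two ends of the path at B3LYP-D3(BJ)/def2-SVP in the gas phase.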